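In `C[C:5](N[O:4][CH2:3]C)=[O:9]>>C[C@@:5]1([O:9][CH2:3]C)N[O:4]1`, the carbonyl carbon C5 bears a methyl group, the double-bonded oxygen O9 and a nitrogen that carries one hydrogen, and this nitrogen is joined to O4, whose other neighbour is the methylene carbon C3 of an ethyl group. The class of this step gathers steps that start from one molecule, drawn from two public data sets and recomputed at one level, in each of which, as here, two carbon-oxygen bonds form, a carbon-oxygen bond breaks and a carbon-oxygen double bond becomes a single bond. In the steps of one class the same bonds change and the same ones share an atom; the members have at most 10 non-hydrogen atoms. The reactant is an open-chain amide with an ethoxy group on its nitrogen. The four reacting atoms are C3, O4, C5 and O9, and the chain O9, C5, nitrogen, O4, C3 runs through all of them. At C3 the oxygen partner changes: C3-O4 breaks and C3-O9 forms, which places the ethyl group on the carbonyl oxygen. At C5, C5-O4 forms and C5-O9 drops to a single bond. At the saddle point C5, O4, C3 and O9 make up a ring of four atoms. The product holds a new three-membered ring of C5, O4 and the nitrogen. Its carbon C5 now bears the methyl group and an ethoxy group through O9, and is a stereocentre as drawn. Measured from the minimum at the reactant end of the path, the two barriers share one level, B3LYP-D3(BJ)/def2-SVP in the gas phase, which also gave geometries and harmonic frequencies; in this class one molecule passes through the saddle point. To the electronic barrier is added the change in zero-point energy, the energy that a molecule's vibrations keep even at absolute zero. -2.8 kcal/mol: that is the correction of this step, whose barrier is 93.3 kcal/mol in electronic energy and 90.5 kcal/mol with zero-point energy. 65 steps of the class are counted: their median correction is -1.8 kcal/mol, and four of five run from -3.2 kcal/mol to -1.1 kcal/mol; this step's correction lies inside that range. On a further step of the class take 1.8 kcal/mol off the electronic barrier and keep a margin of 1.4 kcal/mol: that held in at least four of five counted steps. Here: 91.5 kcal/mol with the median correction, 90.5 kcal/mol by the calculation: 1.0 kcal/mol apart, inside the margin.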